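`[H]/N=[C:1](\[NH:9][C:6](=C)N)[N:4](C)C`

Question: which bonds change in the step drawn here, and how high is its barrier? Read off the drawing, C1 carries an imino group and two further nitrogens, N4 and N9, in the step `[H]/N=[C:1](\[NH:9][C:6](=C)N)[N:4](C)C>>[H]/N=[C:1](\[NH-:9])[N+:4](C)(C)[C:6](=C)N`. A class here gathers steps in which the same bonds change; in this step a carbon-nitrogen bond forms and a carbon-nitrogen bond breaks; its fellow members are steps that start from one molecule, from two public data sets, recomputed here. Of a structure only the changing bonds, and which of them have an atom in common, decide on membership; 9 non-hydrogen atoms is the largest member's size. The reactant is a neutral guanidine. C1 is double-bonded to the imino nitrogen and singly bonded to N4 and N9. N4 bears two methyl groups and has no hydrogen. N9 bears one hydrogen and links C1 to C6. C6 is an alkene carbon: a double bond joins it to a methylene end, and it also carries an amino group. N4 and N9 are both attached to C1, and each drawn structure has C6 bonded to one of these two nitrogens. The fragment that changes its nitrogen is C6 with its methylene end and its amino group. N9-C6 breaks and N4-C6 forms, in the same step. At the saddle point the reacting atoms C1, N4, C6 and N9 form a ring of four atoms. New in the product is the N4-C6 bond: N4, joined to C1, C6 and both methyl groups, bears a formal positive charge, and N9, with one hydrogen and C1 as its partners, bears a formal negative charge. In this class one molecule passes through the saddle point; its barriers here are measured from the minimum at the reactant end of the path, at B3LYP-D3(BJ)/def2-SVP, on that level's own geometries and harmonic frequencies, the gas ideal at 1 atm, 298.15 K. To the electronic barrier are added the changes in zero-point energy and thermal enthalpy and the entropy term, which is minus the temperature times the change in entropy. A correction of -1.3 kcal/mol leads from this step's barrier of 62.9 kcal/mol in electronic energy to 61.6 kcal/mol in free energy. The class is counted over 49 steps: their median correction is -1.8 kcal/mol, and four in five of them fall between -3.2 kcal/mol and -1.0 kcal/mol; the step told here lies inside that range. The rule to carry over: electronic barrier less 1.8 kcal/mol gives the barrier in free energy, within 1.4 kcal/mol for at least four in five counted steps. Here: 62.9 kcal/mol less 1.8 kcal/mol leaves 61.1 kcal/mol, against 61.6 kcal/mol computed: 0.5 kcal/mol apart, inside the margin.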